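`CC(=O)[N-:7]/[N+:1](C)=[N:4]/C(F)F.FC(F)[C:6]#[CH:8]`

Two bonds have to be made here, N4-C6 and N7-C8, and the drawn step lays them out: `CC(=O)[N-:7]/[N+:1](C)=[N:4]/C(F)F.FC(F)[C:6]#[CH:8]>>CC(=O)[N:7]1[N:1](C)[N:4](C(F)F)[C:6](C(F)F)=[CH:8]1`. The step drawn here, read from left to right, is a 1,3-dipolar cycloaddition of an azimine to an alkyne.

The azimine is an open chain of three nitrogens with N1 in the middle. N7, at one end of the chain, carries the acetyl group and the formal negative charge. N1 carries a methyl group and the formal positive charge; it is joined to N7 by a single bond as drawn and to N4 by a double bond. N4, at the other end, carries a difluoromethyl group. The alkyne is a terminal one: C8 carries a single hydrogen, and C6 carries a second difluoromethyl group.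

As a synthetic chemist, I read the drawing first for which end of the chain meets which end of the alkyne. N4, the nitrogen with the difluoromethyl group, bonds to C6, the alkyne carbon with the other difluoromethyl group. N7, the nitrogen with the acetyl group, bonds to C8, the carbon with the hydrogen. The two difluoromethyl groups therefore end up on neighbouring ring atoms.

Two bonds form and none breaks outright, so everything else in the drawing is a change of bond order. N4-N1 drops to a single bond. C6-C8 is drawn triple in the alkyne and double in the product.

What is new in the product is a five-membered ring, closed by the N4-C6 and N7-C8 bonds, with the three nitrogens in a row and the two carbons opposite them. The formal charges are gone, and the one double bond of the ring lies between the two carbons.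

B3LYP-D3(BJ)/def2-SVP for energies, geometries and harmonic frequencies alike, ideal gases at 298.15 K and 1 atm each; in this class two molecules meet at the saddle point, and barriers count from the separated molecules. The Gibbs free energy of activation is the electronic barrier plus the changes in zero-point energy and thermal enthalpy, plus the entropy term, which is minus the temperature times the change in entropy. A correction of +14.7 kcal/mol leads from 3.7 kcal/mol in electronic energy to 18.4 kcal/mol in free energy. By itself the entropy term is +14.1 kcal/mol: two molecules that moved freely are one unit at the saddle point, and that motion is now vibration. Four in five of 338 counted reactions of the class show a correction from +12.1 kcal/mol to +14.7 kcal/mol, median +13.7 kcal/mol; here it lies at the upper end of that range. Among these reactions a correction of +13.7 kcal/mol brought the electronic barrier to the one in free energy, within a margin of 1.6 kcal/mol, in at least four cases in five. Here: 17.4 kcal/mol by the sum, 18.4 kcal/mol by the calculation: 1.0 kcal/mol apart, inside the margin. With the geometries unchanged, a better level, ωB97M-V/def2-TZVP, gives this step an electronic barrier of 11.0 kcal/mol.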